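What barrier does this step have in two kinds of calculation, and what do I allow for on a next step of its class?

Take the drawing, and the groups on the atoms that react: `CC(C)C[C:2]#[N+:7][CH-:4][C:8](C)=[CH2:1]>>CC(C)C[C:2]1=[N:7][CH:4]=[C:8](C)[CH2:1]1`. The step drawn here, read from left to right, is a 1,5-electrocyclisation of a C-vinyl nitrile ylide. At one end of the chain, C2 carries an isobutyl group and is triply bonded to N7, which holds the formal positive charge. N7 is bonded to C4, a carbon with one hydrogen and the formal negative charge. C4 is joined to C8, which carries a methyl group and a double bond to C1, a methylene end.

One new bond forms, C2-C1, between the two ends of the chain. C2-N7 is triple in the reactant and double in the product. C4-C8 rises to a double bond, and C8-C1 drops to a single bond. Both formal charges are gone in the product, a five-membered ring of C2, N7, C4, C8 and C1. In that ring, C2 bears the double bond to N7 and the new bond to C1, and C1 is a methylene between C2 and C8.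

The geometries come from B3LYP-D3(BJ)/def2-SVP; the barriers, electronic energies in the gas phase, count from the reactant at its lowest located minimum. At M06-2X/def2-TZVP this step's barrier is 13.6 kcal/mol, at ωB97M-V/def2-TZVP 10.7 kcal/mol: a move by -2.9 kcal/mol. Eight of ten of the 145 steps of its class computed alike show a move between -3.4 kcal/mol and -2.6 kcal/mol, with a median of -3.0 kcal/mol: this step lies inside that span. To estimate the barrier at ωB97M-V/def2-TZVP of a next step computed alike, take its barrier at M06-2X/def2-TZVP, add the median of the class and keep 0.4 kcal/mol as allowance; eight of ten or more of the counted steps lay inside. Taken as it is, this step's barrier at M06-2X/def2-TZVP misses the one at ωB97M-V/def2-TZVP by 2.9 kcal/mol; once the median is added the distance is 0.1 kcal/mol (the sum: 10.6 kcal/mol): within the allowance. This step is one of the 145 steps counted.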